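Starting from the drawn structures. The ylide `[CH2-:5]/[N+:6](C)=[CH:4]\C` has a bare methylene end, C5, on N6. N6 also carries a methyl group and is double-bonded to C4, which bears a methyl group of its own. The alkyne `[CH:2]#[C:9]COC(=O)OC` ends in C2, a terminal carbon with one hydrogen, and its inner carbon C9 carries a methylene. In this methoxycarbonyloxy member that methylene holds the carbonate oxygen. In the (methoxycarbonyl)methyl member, `C#CCCC(=O)OC`, it holds a second methylene leading to the ester group. The step as drawn: `C/[N+:6]([CH2-:5])=[CH:4]/C.COC(=O)OC[C:9]#[CH:2]>>COC(=O)OC[C:9]1=[CH:2][CH2:5][N:6](C)[C@H:4]1C`. Two new bonds form, C4-C9 and C5-C2, so a ring of five atoms closes. The varied group stands on neither of the alkyne carbons: it sits on the methylene next to C9.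

The forecaster reasoned that the barrier would depend mainly on how easily the alkyne accepts electron density from the ylide. It expected the ester of the (methoxycarbonyl)methyl member to reach the triple bond only weakly. The forecaster argued that the carbonate oxygen would pull density out of the alkyne through the methylene. That pull should make C9 and C2 slightly more electrophilic. The forecaster expected the methoxycarbonyloxy member to have the lower barrier. It thought the gap would stay limited, since the pull would be inductive through one methylene.

Unless something else is named, an energy here is an electronic energy at ωB97M-V/def2-TZVP on geometries from B3LYP-D3(BJ)/def2-SVP in the gas phase and a barrier is counted from the separated molecules. On the ordering of the two members, the blind forecast that the methoxycarbonyloxy member would have the lower barrier holds: the barrier in electronic energy above the separated molecules at ωB97M-V/def2-TZVP//B3LYP-D3(BJ)/def2-SVP in the gas phase for the (methoxycarbonyl)methyl member, 1.9 kcal/mol, is higher than that for the methoxycarbonyloxy member, -2.0 kcal/mol. The blind forecast of 1.2 kcal/mol for the gap by which the methoxycarbonyloxy member would lie below the other, both barriers taken in electronic energy above the separated molecules at ωB97M-V/def2-TZVP//B3LYP-D3(BJ)/def2-SVP in the gas phase, came out 2.7 kcal/mol too small. Going from one member to the other, the barrier in electronic energy above the separated molecules at ωB97M-V/def2-TZVP//B3LYP-D3(BJ)/def2-SVP in the gas phase of the methoxycarbonyloxy member lies 3.9 kcal/mol below that of the (methoxycarbonyl)methyl member.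

Now the two transition states. The charges are IAO charges and the bond orders are of Wiberg's kind, in the IAO basis, at B3LYP-D3(BJ)/def2-SVP. The transition state is early in both members. The varied group hangs off C9, so the bond to ask about is C4-C9, then C5-C2. At the transition state of the methoxycarbonyloxy member, C5-C2 and C4-C9 are about equally far along, and at the transition state of the (methoxycarbonyl)methyl member, C5-C2 and C4-C9 are about equally far along. The two members are about the same in the share of its change in bond order that C4-C9 has made, the share of its change in bond order that C5-C2 has made, the charge on C4, the charge on C5 and the charge on C9, all at the transition state. That leaves C2, the terminal alkyne carbon: the charge on C2 at the transition state of the methoxycarbonyloxy member, -0.24 e, is more positive than that at the transition state of the (methoxycarbonyl)methyl member, -0.28 e.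

The step ends in the rings `COC(=O)OCC1=CCN(C)[C@H]1C` and `COC(=O)CCC1=CCN(C)[C@@H]1C`, and the reaction energy in electronic energy between the separate, relaxed molecules of the two sides at ωB97M-V/def2-TZVP//B3LYP-D3(BJ)/def2-SVP in the gas phase for the methoxycarbonyloxy member, -88.1 kcal/mol, is lower than that for the (methoxycarbonyl)methyl member, -85.5 kcal/mol. Finally, for the same pair of barriers, the barrier in electronic energy above the separated molecules at B3LYP-D3(BJ)/def2-SVP in the gas phase for the (methoxycarbonyl)methyl member, -1.3 kcal/mol, is higher than that for the methoxycarbonyloxy member, -5.0 kcal/mol.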